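Let us start with what the forecaster has on the board and what it lacks. It has the two drawn structures, `[H]/N=[C:2](/[CH:7]=[C:4](C)C)[C:8](=O)O` going to `CC(C)(C=C=N)C(=O)O`, the list of bonds that change, and the method to be used. It has no energy, no distance, no bond order.

We can all read the drawing in the same way. The carboxyl carbon C8 sits on the imine carbon C2. C2 is joined to C7, and C7 to C4, the alkene carbon that carries the two methyl groups. In the step C8-C2 breaks and C8-C4 forms. C2-C7 rises to a double bond and C4-C7 drops to a single bond. C2 ends up doubly bonded both to nitrogen and to C7, and C4 ends up with four carbon neighbours. The reacting atoms C8, C2, C7 and C4 close a ring of four atoms at the saddle point. Nothing else in the molecule changes its connections.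

Now the forecast. The forecaster reasoned that a carbon group sliding along a chain of three carbons on one side, keeping its own configuration, is disfavoured by orbital symmetry. It thought that so short a chain would leave no room for the alternative modes of migration. The forecaster pictured a carboxyl fragment bridging C2 and C4 with some open-shell or charge-separated character. It argued that the acid group and the imine nitrogen could each help somewhat, and it judged that neither effect would be enough to make the step easy. The forecaster concluded that the barrier should be high. On geometry, the forecaster thought that a bridging shift of this kind would keep the two partial bonds alike in length. It expected the breaking bond to be slightly the longer of the two. It expected both bonds to lie where a carbon-carbon bond is roughly midway between made and unmade, and it guessed a central position for the transition state.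

We turn to the calculation, and we take geometry before energy. The bond to be given up begins as an ordinary single bond, with C8-C2 measuring 1.54 Å at the reactant end of the path. In the optimised saddle point we find C8-C2 measuring 2.01 Å at the transition state. The forecast of 2.18 Å for C8-C2 was 0.17 Å too long. The other side of the four-membered ring is the new contact, and there the structure has C8-C4 measuring 2.20 Å. On that distance, the forecast of 2.12 Å for C8-C4 was 0.08 Å too short, which counts as a hit. The guess that the breaking bond would be the longer of the two did not hold: the forming bond is the longer. For reference, the finished bond has C8-C4 measuring 1.55 Å at the product end of the path.

Lengths alone tell us where the atoms are, and we also want to know how much bonding there is. A word on definitions: by bond order is meant the Wiberg bond order in the IAO basis, by charge the IAO charge, at B3LYP-D3(BJ)/def2-SVP. The migrating carbon keeps a C8-C2 bond order of 0.42 at the transition state and has acquired a C8-C4 bond order of 0.33. Along the chain we read a C2-C7 bond order of 1.51 and a C4-C7 bond order of 1.25. Put as progress, C8-C2 stands at 55% of its change in bond order, and C8-C4 stands at 35% of its change in bond order. On average the two forming and breaking bonds stand at 45% of their change in bond order. As to where that places the saddle point along the path, the blind forecast that the transition state would be central holds: this is a central transition state.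

What remains is the height of the climb. Our convention: the level is ωB97M-V/def2-TZVP//B3LYP-D3(BJ)/def2-SVP in the gas phase and the energies are given in electronic energy, unless something else is named; a barrier is counted from the minimum at the reactant end of the path. The calculation gives a barrier of 84.6 kcal/mol in electronic energy above the minimum at the reactant end of the path at ωB97M-V/def2-TZVP//B3LYP-D3(BJ)/def2-SVP in the gas phase. The blind forecast of 48.0 kcal/mol for the barrier in electronic energy above the minimum at the reactant end of the path at ωB97M-V/def2-TZVP//B3LYP-D3(BJ)/def2-SVP in the gas phase was 36.6 kcal/mol too low.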